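`CC(C)(C)[N:7]=[N+:1]=[N-:9].C[C:8]#[C:3]Br>>CC(C)(C)[n:7]1[n:1][n:9][c:3](Br)[c:8]1C`

`C[Si](C)(C)C[N:7]=[N+:1]=[N-:9].C[C:8]#[C:3]Br>>C[Si](C)(C)C[n:7]1[n:1][n:9][c:3](Br)[c:8]1C`

The pair shown is made of two reactions of a single class: from left to right as drawn, a 1,3-dipolar cycloaddition of an azide to an alkyne each time.

The single change between the two reactions is the group on N7: a tert-butyl group in the tert-butyl member, a (trimethylsilyl)methyl group in the (trimethylsilyl)methyl member. The left-hand side of each reaction holds two molecules: the azide, a chain of N7, N1 and N9 with the changed group on N7, and the alkyne, with a methyl group on C8 and bromine on C3. The right-hand side holds one molecule, a five-membered ring of N7, N1, N9, C3 and C8. In both members this ring has two bonds that the left-hand side lacks, N7-C8 and N9-C3. The drawn triple bond between C8 and C3 is gone, with a ring bond between the same atoms on the right-hand side, and the formal charges on N1 and N9 are gone as well. The changed group sits directly on N7, an atom whose bonds change, on both sides of each reaction. On the right-hand side, N7 stands next to C8 in the ring. In the (trimethylsilyl)methyl member, a methylene carbon is bonded to N7, and the silicon atom is bonded to that carbon.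

Which member has the lower, that is the more negative, reaction energy is said only for differences above 1.0 kcal/mol; both reaction energies are defined alike: the difference between the separate, relaxed molecules of the two sides, with the left-hand side subtracted; neither kind of energy has structures of its own: structures and harmonic frequencies are those of B3LYP-D3(BJ)/def2-SVP; neither the level nor the medium changes: each number is a reaction energy at B3LYP-D3(BJ)/def2-SVP in the gas phase; in the free energies the temperature is 298.15 K and each molecule is an ideal gas at 1 atm; both reactions join two molecules into one; the entropy lost with the free motion of two molecules enters only the free energy, with a plus sign.

In electronic energy the tert-butyl member shows a reaction energy of -73.6 kcal/mol, the (trimethylsilyl)methyl member one of -79.4 kcal/mol: the (trimethylsilyl)methyl member is lower in reaction energy by 5.8 kcal/mol.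

Taken in free energy, the reaction energy is -55.8 kcal/mol in the tert-butyl member's case and -62.4 kcal/mol in the (trimethylsilyl)methyl member's: the (trimethylsilyl)methyl member is lower in reaction energy by 6.6 kcal/mol.

Run the (trimethylsilyl)methyl member's reaction forwards and the tert-butyl member's backwards, on paper: the energy of that exchange is the (trimethylsilyl)methyl member's reaction energy less the tert-butyl member's.

The step from electronic energy to free energy changes the reaction energy of the tert-butyl member by +17.8 kcal/mol and that of the (trimethylsilyl)methyl member by +17.0 kcal/mol; the difference reads -5.8 kcal/mol in electronic energy and -6.6 kcal/mol in free energy and so changes by 0.8 kcal/mol.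

For 420 pairs from 327 reactions of the class, the median sizes are 18.2 kcal/mol for the shift of a reaction energy and 0.4 kcal/mol for the change of a difference; in eight pairs out of ten the change stays at 0.8 kcal/mol or less; of 264 pairs with a lower member in electronic energy, that member is still the lower in free energy in 225, the other one in none, and the call is too close in 39; that count includes this pair.

For a pair of the class that was not counted, the difference in free energy can be put equal to the one in electronic energy, a rule that is off by 0.8 kcal/mol or less eight times out of ten; the lower member stays the lower in 225 of 264 pairs that can be ranked; single reaction energies are shifted at least twice as much, 18.2 kcal/mol against 0.4 kcal/mol in the median; whether the harmonic treatment is right in itself, these counts do not say.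

This pair's own difference changes by 0.8 kcal/mol between the two settings, within the rule's 0.8 kcal/mol; the ranking is the same both times: the (trimethylsilyl)methyl member lies lower in electronic energy and in free energy.

How often such an estimate holds was counted on some computed cases of the class; for further cases it may hold less often.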